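On seeing `C[CH2:7][N:5](C)[C:8](=O)[O:4]C` beside its two products, `C[CH2:7][O:4]C` and `C[N:5]=[C:8]=O`, the forecaster thought of a four-centre fragmentation. It pictured the ethyl group handed from nitrogen to the ester oxygen within a ring made of N5, C8, O4 and C7. The forecaster reasoned that C7 would have to be partly bonded to N5 and to O4 at once. To the forecaster such a tight arrangement should be poorly stabilised, so it expected the barrier to be high. The forecaster argued that the lone pair on N5 would assist the departure of O4 from C8. It reasoned that the methyl groups on N5 and O4 would do little for the barrier. The forecaster held that the methyl group on C7 would help C7 bear some positive character, and it thought that nothing conjugating would add to this. The forecaster assumed that the products would not stand much apart from the reactant in energy, so it expected a central transition state. It guessed that both partial bonds to C7 would be long and of like length, with C7-N5 the somewhat longer one.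

The drawn structures fix the bookkeeping. In the labelled reaction `C[O:4][C:8](=O)[N:5](C)[CH2:7]C>>C[O:4][CH2:7]C.C[N:5]=[C:8]=O`, C7-O4 forms, C7-N5 breaks and C8-O4 breaks, and the four reacting atoms make up a ring of four at the saddle point. The reactant is one molecule and the product side holds two.

The geometry comes before the energies. The calculation gives, for the saddle point, lengths of 2.05 Å for C7-O4 and 2.28 Å for C7-N5 and 1.48 Å for C8-O4 at the transition state. A word on definitions belongs at this place: charges are IAO charges and bond orders are Wiberg bond orders in the IAO basis, at B3LYP-D3(BJ)/def2-SVP on the data set's geometries. In these terms the calculation gives a C7-O4 bond order of 0.35 at the transition state and a C7-N5 bond order of 0.34. The bond from the carbonyl carbon to the ester oxygen is the third to ask about: the bond order of C8-O4 at the transition state, 0.77, is larger than that of C7-N5, 0.34. Next to it, the calculation gives an N5-C8 bond order of 1.46 at the transition state. On how far each bond to C7 has come: C7-O4 has made 36% of its change in bond order, and C7-N5 has made 65% of its change in bond order. For the remaining bond, C8-O4 has made 25% of its change in bond order. Two of the pairwise comparisons are settled by the calculation: at the transition state, C7-N5 is further along than C7-O4, and at the transition state, C7-N5 is further along than C8-O4. As an overall figure, on average the three forming and breaking bonds stand at 42% of their change in bond order at the transition state, and the calculation gives a synchronicity of 0.73 at the transition state. The charges on the ring atoms come out as 0.00 e on C7 at the transition state, -0.42 e on N5 and -0.33 e on O4, and the calculation puts 0.51 e on C8.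

The question of height needs a convention: barriers are counted from the reactant as the data set optimised it on its own; unless something else is named they are given in electronic energy, in the gas phase, at B3LYP-D3/TZVP. The energies are the RGD1 data set's own, at B3LYP-D3/TZVP; the set assigned the saddle point to this reaction with a trained classifier and reports no path followed from it at a DFT level; bond orders and charges are ours, at B3LYP-D3(BJ)/def2-SVP on the data set's geometries. For the forward direction the calculation gives an 84.0 kcal/mol barrier in electronic energy at B3LYP-D3/TZVP in the gas phase (above the reactant as the data set optimised it on its own). Between the two sides it gives a reaction energy of 24.3 kcal/mol in electronic energy at B3LYP-D3/TZVP in the gas phase (between the molecules of the two sides, each as the data set optimised it on its own). At this level the calculation puts the separate products further above the reactant than the forecaster had assumed. For the way back it gives a 59.8 kcal/mol reverse barrier in electronic energy at B3LYP-D3/TZVP in the gas phase (above the separate products, each as the data set optimised it on its own).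

The guesses can now be taken one at a time. On the height of the saddle point, the blind forecast of 55.0 kcal/mol for the barrier in electronic energy at B3LYP-D3/TZVP in the gas phase (above the reactant as the data set optimised it on its own) came out 29.0 kcal/mol too low. On the forming bond, the blind forecast of 2.00 Å for C7-O4 at the transition state came out 0.05 Å too short, which counts as a hit. On the breaking bond to nitrogen, the forecast of 2.10 Å for C7-N5 came out 0.18 Å too short. On the position of the saddle point, the blind forecast that the transition state would be central holds: the saddle point is central.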